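Which bonds change in this step, and how high is its barrier?

Start with the ring of atoms in which the bonds change, and read it from the reaction as drawn: `C[C:5]([CH:8]=[CH2:9])=[CH2:4].CC[C:7]#[C:1]C(=O)OC>>CC[C:7]1=[C:1](C(=O)OC)[CH2:4][C:5](C)=[CH:8][CH2:9]1`.

As drawn, from left to right, this step is a Diels-Alder reaction with an alkyne as the dienophile.

Turning an acyl group about its bond to the alkyne carbon can give more than one saddle point, and only one of them is given here, so its barrier is not shown to be the lowest; in a check of twelve reactions of ester and ketone alkynes (b3lyp-d3bj with def2-svp, three starts each, one group turned) two or three were found, the next about as high as the lowest on ten.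

At the saddle point, six atoms form that ring: C4, C5, C8 and C9 of the diene, and C1 and C7 of the alkyne. The diene `[CH2:9]=[CH:8][C:5](=[CH2:4])C` has its double bonds at C5-C4 and C9-C8, joined through the single bond C8-C5. C5 carries a methyl group, C8 bears one hydrogen, and C4 and C9 are methylene ends. The alkyne `CC[C:7]#[C:1]C(=O)OC` has its triple bond between C7 and C1, with an ethyl group on C7 and the methyl ester group on C1. Two bonds form: C9-C7 and C4-C1. C5-C4 and C9-C8 each drop to a single bond, C8-C5 rises to a double bond, and C7-C1 drops to a double bond. The product `CC[C:7]1=[C:1](C(=O)OC)[CH2:4][C:5](C)=[CH:8][CH2:9]1` carries a new carbon ring, in which C4 and C9 stand as methylene links between its two double bonds.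

The two barriers told here count from the separated molecules; in this class two molecules meet at the saddle point; all at B3LYP-D3(BJ)/def2-SVP in the gas phase, the geometries and harmonic frequencies too.

A barrier with zero-point energy is the electronic barrier plus the change in the energy that vibrations retain at absolute zero.

A barrier of 16.3 kcal/mol with zero-point energy stands beside this step's electronic barrier of 15.4 kcal/mol: the correction is +0.9 kcal/mol.

Four in five of 377 counted steps of the class show a correction from +0.8 kcal/mol to +1.5 kcal/mol, median +1.1 kcal/mol; this step's correction lies inside that range.

On a further step of the class add 1.1 kcal/mol to the electronic barrier and keep a margin of 0.4 kcal/mol: that held in at least four of five counted steps.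

On this step the rule predicts 16.5 kcal/mol, the calculation finds 16.3 kcal/mol, 0.2 kcal/mol away, inside the margin.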